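How close can somebody come to this step's barrier and transition state by reading the structures alone?

Start with what the forecaster could see, and what not. It saw the drawn reaction, `C[S:8]C.C1CC1[CH2:6][Br:5]>>C[S+:8](C)[CH2:6]C1CC1.[Br-:5]`. The level, the medium and the list of changing bonds lay in front of it as well. Every number of the calculation was hidden from it.

As drawn, from left to right, this step is a bimolecular alkylation of a sulfide by an alkyl halide to a sulfonium salt.

Partner A is `C[S:8]C`, which bears S8, and partner B is `[Br:5][CH2:6]C1CC1`, which bears Br5 and C6. Now read the drawing slowly. Partner A carries two methyl groups on S8. Partner B carries a three-membered carbon ring. C6 is the methylene carbon joined to that ring, and it bears Br5. The new bond S8-C6 forms and C6-Br5 breaks. In the products S8 bears a formal positive charge and Br5 is a bromide anion.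

From these structures the forecaster reasoned that C6, a primary and unbranched carbon, should be easy for the sulfur to reach. The forecaster thought that the compact ring would leave that approach open. The forecaster argued that the bent bonds of the ring could conjugate with positive charge developing at C6, and that this should ease the barrier slightly. The forecaster judged the sulfur a soft, moderately good nucleophile and bromide a good leaving group. The forecaster inferred a figure for the barrier from these points. The forecaster pictured C6-Br5 stretched past its normal length at the transition state, and S8-C6 still longer than its eventual bond. The forecaster concluded that making and breaking should be comparably advanced, so that the transition state would be central.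

Now we can open the calculation, beginning with the energies. Barriers are counted from the separated molecules; unless something else is named they are given in electronic energy, in a conductor-like polarizable continuum model of acetonitrile, at B3LYP-D3(BJ)/ma-def2-SVP (with p functions on hydrogen); the geometries were optimised in that medium too.

How high is the climb, then? For this step the calculation gives a barrier in electronic energy above the separated molecules at B3LYP-D3(BJ)/ma-def2-SVP (with p functions on hydrogen) in a conductor-like polarizable continuum model of acetonitrile that comes to 8.4 kcal/mol. The blind forecast of 22.0 kcal/mol for the barrier in electronic energy above the separated molecules at B3LYP-D3(BJ)/ma-def2-SVP (with p functions on hydrogen) in a conductor-like polarizable continuum model of acetonitrile was 13.6 kcal/mol too high.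

What does it cost each partner to reach that point? The electronic distortion energy of partner B at B3LYP-D3(BJ)/ma-def2-SVP (with p functions on hydrogen) in a conductor-like polarizable continuum model of acetonitrile, 16.8 kcal/mol, is larger than that of partner A, 0.1 kcal/mol. Against that cost stands an electronic interaction energy of -8.4 kcal/mol between the two distorted partners at the transition state at B3LYP-D3(BJ)/ma-def2-SVP (with p functions on hydrogen) in a conductor-like polarizable continuum model of acetonitrile. And where does the whole step end? The two sides are separated by a reaction energy in electronic energy between the separate, relaxed molecules of the two sides at B3LYP-D3(BJ)/ma-def2-SVP (with p functions on hydrogen) in a conductor-like polarizable continuum model of acetonitrile that comes to -9.6 kcal/mol.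

Let us turn to the geometry, taking the breaking bond first. The path starts from C6-Br5 measuring 2.01 Å at the reactant end of the path and reaches C6-Br5 measuring 2.65 Å at the transition state. The forecast of 2.50 Å for C6-Br5 was 0.15 Å too short, which counts as a hit.

The forming bond comes next. The finished cation has S8-C6 measuring 1.84 Å at the product end of the path, and the saddle point has S8-C6 measuring 2.67 Å at the transition state. The forecast of 2.40 Å for S8-C6 was 0.27 Å too short.

That leaves the look of the transition state, where we need two further measures. The bond orders are of Wiberg's kind, in the IAO basis and the charges are IAO charges. The leaving atom appears as Br5 with a charge of -0.17 e at the reactant end of the path and as Br5 with a charge of -0.70 e at the transition state. The sulfur appears as S8 with a charge of 0.04 e at the reactant end of the path and as S8 with a charge of 0.21 e at the transition state.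

How far has each bond come? The saddle point carries an S8-C6 bond order of 0.27 and a C6-Br5 bond order of 0.37. S8-C6 has covered 29% of the way to its product bond order, and C6-Br5 has covered 61% of the way to its product bond order. Breaking thus runs ahead of making, whereas the forecaster had expected the two to be comparably advanced. The path runs in one stage, with a synchronicity of 0.64 at the transition state. The two forming and breaking bonds have made 45% of their change in bond order on average at the transition state. The blind forecast that the transition state would be central holds: the transition state is central. This step's barrier is better taken from ωB97M-V/def2-TZVP, which on the same geometries gives 15.6 kcal/mol.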